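The forecaster could see the structures and the bonds that change, and it could see no number of the calculation: no energy, no length, no bond order. The reaction as drawn is `C/[C:5](=[CH:3]/[C:8](c1cc(F)cc(F)c1)=[O:2])[O:1][SiH3:6]>>C[C:5](/[CH:3]=[C:8](/c1cc(F)cc(F)c1)[O:2][SiH3:6])=[O:1]`. The step drawn here, read from left to right, is a 1,5-shift of a silyl group between the two oxygens of a silyl enol ether of a 1,3-dicarbonyl compound.

The drawing can be read atom by atom. In the reactant the silyl group sits on O1, and O1 is bonded to C5, the carbon that also bears the methyl group. C3 links C5 to C8, and C8 carries the carbonyl oxygen O2 and the difluorophenyl ring. O2-Si6 forms and O1-Si6 breaks. In the drawn product C5-O1 rises to a double bond and O2-C8 drops to a single bond. Along the chain, C8-C3 rises to a double bond and C3-C5 drops to a single bond. The silyl group thus ends on O2, and C5 ends as the ketone carbon.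

From these structures alone, a forecast of the path could be built in a few steps. The forecaster reasoned that the geometry about the C5-C3 double bond would hold O1 and O2 close enough for the silicon to reach O2. The forecaster pictured the silicon at the transition state as roughly pentacoordinate and bridging both oxygens. The pi system over C5, C3 and C8 should relax into a delocalized arrangement at that point. The forecaster argued that the silicon would never lose its coordination to oxygen. It reasoned that a silyl group carrying only hydrogens would pay no penalty for its size. The forecaster concluded that the shift should be facile.

The forecaster then turned to the two ends of the path. It reasoned that the aryl ring on C8 would conjugate with the new double bond in the product. It judged that the product would be a little more stable than the reactant. Both silicon-oxygen distances at the transition state should be nearly equal and stretched beyond a normal single bond. The forecaster expected the breaking O1-Si6 to be slightly longer than the forming O2-Si6 because it judged the product to be the more stable side, but this reasoning is mistaken: by the Hammond postulate, a more stable product points to an earlier transition state, with the breaking bond less stretched. The forecaster concluded that the transition state would be central.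

The energies open the computed account. What follows is free energy (harmonic, 1 atm) at ωB97M-V/def2-TZVP on geometries from B3LYP-D3(BJ)/def2-SVP in the gas phase wherever nothing else is named, with each barrier counted from the minimum at the reactant end of the path. The step carries a reaction energy of 0.5 kcal/mol in free energy (harmonic, 1 atm) between the minima at the two ends of the path at ωB97M-V/def2-TZVP//B3LYP-D3(BJ)/def2-SVP in the gas phase. The climb along the computed path comes out as a 6.1 kcal/mol barrier in free energy (harmonic, 1 atm) above the minimum at the reactant end of the path at ωB97M-V/def2-TZVP//B3LYP-D3(BJ)/def2-SVP in the gas phase. The blind forecast of 13.0 kcal/mol for the barrier in free energy (harmonic, 1 atm) above the minimum at the reactant end of the path at ωB97M-V/def2-TZVP//B3LYP-D3(BJ)/def2-SVP in the gas phase was 6.9 kcal/mol too high.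

The geometry comes next, beginning with the bond that breaks. The optimised reactant has O1-Si6 at 1.73 Å at the reactant end of the path, and the saddle point of the path has O1-Si6 at 1.89 Å at the transition state. The forecast of 2.05 Å for O1-Si6 was 0.16 Å too long. The forming bond ends with O2-Si6 at 1.73 Å at the product end of the path, and the saddle point has O2-Si6 at 1.90 Å at the transition state. The forecast of 2.00 Å for O2-Si6 was 0.10 Å too long, which counts as a hit. O2-Si6 at the transition state, 1.90 Å, and O1-Si6, 1.89 Å, are about the same.

The electronic side of the same structure is described by two further quantities. Bond orders are Wiberg bond orders in the IAO basis and charges are IAO charges, at B3LYP-D3(BJ)/def2-SVP. The silicon is bound to its two oxygens with an O2-Si6 bond order of 0.47 at the transition state and an O1-Si6 bond order of 0.48. The two carbon-oxygen bonds of the frame stand at a C5-O1 bond order of 1.39 and an O2-C8 bond order of 1.37. The two carbon-carbon bonds of the chain stand at a C8-C3 bond order of 1.34 and a C3-C5 bond order of 1.35. The departing oxygen carries -0.52 e on O1 at the reactant end of the path and -0.47 e on O1 at the transition state. The receiving oxygen carries -0.45 e on O2 at the reactant end of the path and -0.47 e on O2 at the transition state. The migrating silicon carries 0.87 e on Si6 at the reactant end of the path and 0.85 e on Si6 at the transition state.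

The remaining question is where the saddle point lies along the path. O2-Si6 has covered 60% of the way to its product bond order, and O1-Si6 has covered 40% of the way to its product bond order. The two forming and breaking bonds have made 50% of their change in bond order on average. The blind forecast that the transition state would be central holds: the saddle point is central.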